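`C/[N:4]=[CH:6]/[CH-:5][N+:7]#[C:3]C1CCC1`

A methyl group sits on N4 and a cyclobutyl group sits on C3, and those two atoms are the ones that join in `C/[N:4]=[CH:6]/[CH-:5][N+:7]#[C:3]C1CCC1>>C[n:4]1[cH:6][cH:5][n:7][c:3]1C1CCC1`. The step drawn here, read from left to right, is a ring closure of a C-imidoyl nitrile ylide to an imidazole. On the left stands one open chain carrying two formal charges, minus on C5 and plus on N7, on neighbouring atoms. Five atoms make up that chain from N4 to C3. N4 is an imine-type nitrogen at one end, double-bonded to C6, and C3 at the other end is triple-bonded to N7. As a synthetic chemist, I look for what has to be drawn differently to get from this chain to the molecule on the right. That molecule is a neutral five-membered ring, with both formal charges gone. The new bond is C3-N4: it forms between the two ends of the chain, and it closes the ring. Nothing is cut in the drawing, as no bond breaks outright, and the other changes are all changes of bond order. The triple bond C3-N7 drops to a double bond. The double bond C6-N4 drops to a single bond. C5-C6, a single bond on the left, rises to a double bond. Both reaction energies are differences between the reactant and the product, each at its lowest located minimum, product side less reactant side; energies, geometries and harmonic frequencies alike come from B3LYP-D3(BJ)/def2-SVP, gas phase; throughout this class one molecule becomes another. This step's reaction energy is -58.0 kcal/mol in electronic energy and -55.3 kcal/mol with zero-point energy: a correction of +2.7 kcal/mol. Every vibration keeps some energy even at absolute zero, its zero-point energy, and the correction is the change of that energy; no molecule is gained or lost here, so the correction reflects stiffer or softer vibrations, not more or fewer of them. Whatever the class, over 17,607 computed steps in which one molecule becomes another, the largest with 26 non-hydrogen atoms, the middle one of the corrections is 0.0 kcal/mol; four in five stay between -0.9 kcal/mol and +1.9 kcal/mol; so the rule by the count of molecules reads, for a step of no known class: its electronic reaction energy unchanged, with 1.9 kcal/mol as the margin. +3.0 kcal/mol is the median correction of 77 counted steps of this one class; four in five of them lie from +2.7 kcal/mol to +3.3 kcal/mol; the step told here stands at the lower end of that range. For a further step of the class: add 3.0 kcal/mol to its electronic reaction energy to obtain the one with zero-point energy; margin 0.3 kcal/mol, and at least four in five of the counted corrections lie that near the median; a margin here is on the correction alone, not on the reaction energy's own accuracy. Worked on this step, the rule by the count of molecules keeps -58.0 kcal/mol; the calculation has -55.3 kcal/mol; the two lie 2.7 kcal/mol apart, outside the count's margin of 1.9 kcal/mol. The class's rule, worked likewise: -58.0 kcal/mol plus 3.0 kcal/mol gives -55.0 kcal/mol, and that lies 0.3 kcal/mol from the computed -55.3 kcal/mol, inside the class's margin of 0.3 kcal/mol; on this step the class's rule is the closer of the two. With the geometries unchanged, a better level, ωB97M-V/def2-TZVP, gives this step an electronic reaction energy of -65.6 kcal/mol.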